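`C[C:7](=[O:1])[C:8](CC#N)=[C:9]=[O:6].FC(F)(F)[CH:4]=[O:10]>>C[C:7]1=[C:8](CC#N)[C:9](=[O:6])[O:10][C@@H:4](C(F)(F)F)[O:1]1`

`CC(C)C[C:8]([C:7](C)=[O:1])=[C:9]=[O:6].FC(F)(F)[CH:4]=[O:10]>>CC(C)C[C:8]1=[C:7](C)[O:1][C@@H:4](C(F)(F)F)[O:10][C:9]1=[O:6]`

Taken from left to right as drawn, each of the two reactions is a [4+2] cycloaddition of an alpha-oxoketene with a carbonyl compound to a 1,3-dioxin-4-one.

The one change between the two reactions lies on C8: the cyanomethyl member carries a cyanomethyl group there, the isobutyl member an isobutyl group. On the left-hand side of each member stand two molecules. One is the alpha-oxoketene, in which C7 bears a methyl group and a double bond to O1, C8 bears the varied group, and C9 is double-bonded to both C8 and O6. The other is the same carbonyl compound in both members, with C4 bearing a hydrogen and a trifluoromethyl group and double-bonded to O10. On the right-hand side of each member stands one molecule, and it holds a six-membered ring. Around this ring the atoms run O1, C4, O10, C9, C8, C7 and back to O1. The right-hand side has two bonds that the left-hand side lacks: O1-C4 forms and C9-O10 forms. No atom pair bonded on the left-hand side is parted on the right-hand side. O1-C7 drops to a single bond, C8-C9 drops to a single bond, C4-O10 drops to a single bond, and C7-C8 rises to a double bond. The varied group is bonded directly to C8 on both sides, and so sits on an atom whose bonds change. In the cyanomethyl member a methylene carbon joins C8, and the cyano group stands one atom further off; in the isobutyl member a methylene carbon joins C8, and the carbon with its two methyl groups stands one atom further off.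

Reactants and products keep the structures optimised at B3LYP-D3(BJ)/def2-SVP, at whichever level their energy is computed; one definition serves both members: right-hand side less left-hand side, taken between the separate, relaxed molecules of the two sides; two reaction energies within 1.0 kcal/mol of each other are too close to call; otherwise the more negative one is named as the lower; the reaction energies compared are electronic ones, for the gas phase.

The reaction energies at M06-2X/def2-TZVP are -37.7 kcal/mol (the cyanomethyl member) and -36.5 kcal/mol (the isobutyl member), so that the cyanomethyl member lies 1.2 kcal/mol lower.

The cyanomethyl member has a reaction energy of -35.6 kcal/mol at ωB97M-V/def2-TZVP, the isobutyl member one of -34.7 kcal/mol: a difference of 0.9 kcal/mol, too close to call.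

Subtracting the cyanomethyl member's reaction energy from the isobutyl member's gives the energy of a formal exchange: the isobutyl member's reaction forwards, the cyanomethyl member's backwards.

Putting ωB97M-V/def2-TZVP in place of M06-2X/def2-TZVP shifts the cyanomethyl member's reaction energy by +2.1 kcal/mol and the isobutyl member's by +1.8 kcal/mol: the difference goes from +1.2 kcal/mol to +0.9 kcal/mol, a change of 0.3 kcal/mol.

For this class the count runs over 828 pairs, which draw on 470 reactions: the median shift of a reaction energy is 1.9 kcal/mol in size, the median change of a difference 0.3 kcal/mol; eight in ten differences change by 0.5 kcal/mol or less; ranking is possible at M06-2X/def2-TZVP for 571 pairs: at ωB97M-V/def2-TZVP the ranking comes out the same in 531, opposite in none, too close to call in 40; the pairs counted for the class include this pair.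

If a pair is a new one of this class, estimate the difference at ωB97M-V/def2-TZVP by the one at M06-2X/def2-TZVP; eight times out of ten the two lie within 0.5 kcal/mol; of the 571 ranked pairs the ranking survives in 531; a difference changes by 0.3 kcal/mol in the median, a reaction energy on its own shifts by 1.9 kcal/mol: at least twice as much; the counts compare one setting with the other and give no verdict on either level.

In this pair the difference changes by 0.3 kcal/mol, within the rule's 0.5 kcal/mol; the ranking that can be given at M06-2X/def2-TZVP, with the cyanomethyl member lower, is too close to call at ωB97M-V/def2-TZVP.

How often such an estimate holds was counted on some computed cases of the class; for further cases it may hold less often.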